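The forecaster thought at once of a swap: two oxygen groups on neighbouring carbons would trade places in a single event. The reactant is `CO[C@](C)(N)[C@H](C)O` and the product is `CO[C@H](C)[C@](C)(N)O`; with labels the whole step reads `C[O:9][C@:8](C)(N)[C@H:1](C)[OH:7]>>C[O:9][C@H:1](C)[C@:8](C)(N)[OH:7]`. In the reactant the methoxy oxygen O9 sits on C8, the carbon that also carries the amino group and a methyl group, and the hydroxyl oxygen O7 sits on C1, which carries a methyl group and a hydrogen. In the product the two oxygens have exchanged carbons. Four bonds change between the two drawings: C8-O7 forms, C1-O9 forms, C8-O9 breaks, C1-O7 breaks. The four reacting atoms make up a ring of four at the transition state.

The forecaster reasoned that such a small ring would be costly to reach. It reasoned that two sturdy carbon-oxygen bonds would have to be loosened at once, so the barrier should lie above that of an ordinary polar substitution. The forecaster thought the amino group's lone pair could ease positive character building at the carbon that bears it, and that this would offset some of the cost. The forecaster judged the two oxygen groups to be electronically alike, so the framework should stay close to symmetric. The forecaster argued that reactant and product should lie close in energy, and that a symmetric exchange of this kind should put the transition state in the middle. At the carbon bearing the hydrogen, both partial bonds to oxygen were expected to be stretched about equally, with the breaking one guessed a touch shorter than the forming one.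

Now the saddle point itself, geometry to begin with. The calculation gives 2.21 Å for C8-O7 and 1.89 Å for C1-O9 and 2.14 Å for C8-O9 and 2.02 Å for C1-O7 at the transition state. The guess that the breaking bond at C1 would be a touch shorter than the forming one does not hold: C1-O7 is longer than C1-O9. Setting the two bonds at C1 beside their counterparts at C8: C8-O7 at the transition state, 2.21 Å, is longer than C1-O9, 1.89 Å, and C1-O7 at the transition state, 2.02 Å, is shorter than C8-O9, 2.14 Å.

For what these distances amount to as bonding, a convention is needed: charges are IAO charges and bond orders are Wiberg bond orders in the IAO basis, at B3LYP-D3(BJ)/def2-SVP on the data set's geometries. On the two bonds at C1, the calculation gives C1-O9 with a bond order of 0.42 at the transition state and C1-O7 with a bond order of 0.37. On the two bonds at C8, it gives C8-O7 with a bond order of 0.16 and C8-O9 with a bond order of 0.20. On how far each bond at C8 has come: C8-O9 stands at 82% of its change in bond order, and C8-O7 stands at 16% of its change in bond order. For the pair at C1: C1-O7 stands at 64% of its change in bond order, and C1-O9 stands at 43% of its change in bond order. Over the whole ring, the four forming and breaking bonds have made 51% of their change in bond order on average, and the calculation finds a synchronicity of 0.72 at the transition state. The charges show where the electrons sit in this picture. The carbons carry a charge of 0.34 e on C8 at the transition state and a charge of 0.12 e on C1. The oxygens carry a charge of -0.55 e on O9 and a charge of -0.81 e on O7.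

That leaves the question of height. For the energies, barriers are counted from the reactant as the data set optimised it on its own; unless something else is named they are given in electronic energy, in the gas phase, at B3LYP-D3/TZVP. The RGD1 data set reports no path followed from this saddle point at a DFT level; it assigned the saddle point to this reaction with a trained classifier; the energies, at B3LYP-D3/TZVP, are the set's own, and the bond orders and charges are ours, at B3LYP-D3(BJ)/def2-SVP on the set's geometries. For the swap as written the calculation gives a 63.6 kcal/mol barrier in electronic energy at B3LYP-D3/TZVP in the gas phase (above the reactant as the data set optimised it on its own). Between the two sides it gives a reaction energy in electronic energy at B3LYP-D3/TZVP in the gas phase (between the molecules of the two sides, each as the data set optimised it on its own) that comes to -2.4 kcal/mol. For the way back it gives a reverse barrier in electronic energy at B3LYP-D3/TZVP in the gas phase (above the product as the data set optimised it on its own) that comes to 66.0 kcal/mol.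

The verdicts come item by item. On the barrier: the blind forecast of 46.0 kcal/mol for the barrier in electronic energy at B3LYP-D3/TZVP in the gas phase (above the reactant as the data set optimised it on its own) was 17.6 kcal/mol too low. On where the transition state stands: the blind forecast that the transition state would be central holds: this is a central transition state. On the forming bond at C1: the blind forecast of 1.99 Å for C1-O9 at the transition state was 0.10 Å too long, which counts as a hit. On the breaking bond at C1: the forecast of 1.96 Å for C1-O7 was 0.06 Å too short, which counts as a hit.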